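The nitrone `[CH2:3]=[N+:1]([O-:5])c1ccccc1` carries a phenyl ring on N1, which is also bonded to O5 and to the methylene carbon C3. As drawn, N1 has a formal positive charge and O5 a formal negative one. The alkyne `[CH:2]#[C:4]CF` has a fluoromethyl group on C4, and C2, at the other end of the triple bond, carries one hydrogen. The fluorine stands on the carbon next to C4, and that carbon is joined to C4 on both sides of the arrow. The reaction as drawn is `c1ccc([N+:1](=[CH2:3])[O-:5])cc1.FC[C:4]#[CH:2]>>FC[C:4]1=[CH:2][O:5][N:1](c2ccccc2)[CH2:3]1`. As drawn, from left to right, this step is a 1,3-dipolar cycloaddition of a nitrone to an alkyne.

Two bonds form, C3-C4 and O5-C2, so C4, the carbon with the fluoromethyl group, is joined to the methylene carbon, and C2 is joined to oxygen. The drawn product `FC[C:4]1=[CH:2][O:5][N:1](c2ccccc2)[CH2:3]1` contains a five-membered ring made up of C3, C4, C2, O5 and N1, with the phenyl ring still on N1 and the fluoromethyl group still on C4. C3-N1 drops to a single bond. C4, triple-bonded to C2 in the alkyne, is drawn with a double bond to C2 in the ring. The drawn product has no formal charges.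

The drawing leaves open the height of the barrier and the place of the transition state. Both belong to the calculation, and the path is followed here from the reactant end onward. Two conventions apply to everything below. The setting, unless another is named: electronic energy, B3LYP-D3(BJ)/def2-SVP, the gas phase, with a barrier measured from the complex of the two partners. By bond order is meant the Wiberg bond order in the IAO basis, by charge the IAO charge.

The bonds to look at along the climb are C3-C4 and O5-C2. 24% into the stretch of the path in which the bonds change, the electronic energy at B3LYP-D3(BJ)/def2-SVP in the gas phase stands at 9.3 kcal/mol above the complex of the two partners; C3-C4 is 2.42 Å long (bond order 0.15), O5-C2 is 2.27 Å long (0.18).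

Where does the transition state lie? The transition state comes at 40% of the stretch of the path in which the bonds change. How high is the path at that point? The calculation finds a barrier of 11.8 kcal/mol in electronic energy above the complex of the two partners at B3LYP-D3(BJ)/def2-SVP in the gas phase. Beside it stands a barrier of 15.0 kcal/mol in electronic energy above the complex of the two partners at ωB97M-V/def2-TZVP//B3LYP-D3(BJ)/def2-SVP in the gas phase. How far have the two forming bonds come at the transition state? The two forming bonds have made 31% of their change in bond order at the transition state, on average: by that measure (under 40% early, over 60% late) it is early; where it lies on the way, in per cent of the stretch, is another measure. In the calculation, along the path the bonds change in one stage.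

Beyond the transition state, the bonds to look at are again C3-C4 and O5-C2. 98% into the stretch of the path in which the bonds change, the electronic energy at B3LYP-D3(BJ)/def2-SVP in the gas phase stands at 35.9 kcal/mol below the complex of the two partners; C3-C4 is 1.55 Å long (bond order 0.96), O5-C2 is 1.46 Å long (0.99). The path goes on beyond the point at 98% of that stretch: the energy there is still 9.2 kcal/mol above the minimum at the product end of the path. The step has a reaction energy of -45.1 kcal/mol in electronic energy between the minima at the two ends of the path at B3LYP-D3(BJ)/def2-SVP in the gas phase.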